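Before any number, what do the structures themselves show? Take the azide `Cc1ccc(N=[N+]=[N-])cc1` and the alkene `C=CC`, drawn with labels as `Cc1ccc([N:6]=[N+:2]=[N-:5])cc1.C[CH:1]=[CH2:8]>>Cc1ccc([N:6]2[N:2]=[N:5][C@@H:1](C)[CH2:8]2)cc1`. This is the methyl member: C1 carries a methyl group, and C8 is a bare methylene end. The nitro member, `Cc1ccc([N:6]=[N+:2]=[N-:5])cc1.O=[N+]([O-])[CH:1]=[CH2:8]>>Cc1ccc([N:6]2[N:2]=[N:5][C@@H:1]([N+](=O)[O-])[CH2:8]2)cc1`, keeps the same azide and has a nitro group on C1. The one change sits on C1, an atom that gains a bond, and C8 stands next to it. Two bonds form, N6-C8 and N5-C1, and C8-C1 and N6-N2 each drop to a single bond. In each product, N6, N2 and N5 stand in one ring with C8 and C1.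

What should a nitro group on C1 do to the barrier? The forecaster reasoned that the nitro group would lower the empty orbital of the alkene and that the azide would then act as the nucleophile. It reasoned that N5 should attack C1 in this member across a narrowed orbital gap, mistaking C1 for the electrophilic end, which in a nitroalkene is the far carbon, C8. The forecaster expected the methyl group to add no such acceptor character. The forecaster concluded that the nitro member should have the lower barrier, and it judged how wide the gap should be.

The level is ωB97M-V/def2-TZVP//B3LYP-D3(BJ)/def2-SVP in the gas phase, the energies are given in electronic energy and a barrier is counted from the separated molecules, unless something else is named. The blind forecast that the nitro member would have the lower barrier holds: the barrier in electronic energy above the separated molecules at ωB97M-V/def2-TZVP//B3LYP-D3(BJ)/def2-SVP in the gas phase for the nitro member, 14.7 kcal/mol, is lower than that for the methyl member, 20.2 kcal/mol. On the size of the gap, the blind forecast of 7.0 kcal/mol for the gap by which the nitro member would lie below the other, both barriers taken in electronic energy above the separated molecules at ωB97M-V/def2-TZVP//B3LYP-D3(BJ)/def2-SVP in the gas phase, came out 1.5 kcal/mol too large, which counts as a hit. Between the two barriers themselves, the barrier in electronic energy above the separated molecules at ωB97M-V/def2-TZVP//B3LYP-D3(BJ)/def2-SVP in the gas phase of the nitro member lies 5.5 kcal/mol below that of the methyl member.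

Where in the transition state does that difference show? Two bonds are forming there, and each has to be examined on its own. The group was changed on C1. The next bond to ask about is N5-C1, and the plain question is how long it is in each member. N5-C1 at the transition state of the methyl member, 2.13 Å, is shorter than that bond at the transition state of the nitro member, 2.20 Å. A length alone leaves open how far the bond has come, and a scale is needed for that. The bond orders are of Wiberg's kind, in the IAO basis, at B3LYP-D3(BJ)/def2-SVP. On that scale, the share of its change in bond order that N5-C1 has made at the transition state of the methyl member, 37%, and that at the transition state of the nitro member, 32%, are about the same.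

What about N6-C8, at the methylene end? N6-C8 at the transition state of the nitro member, 2.01 Å, is shorter than that bond at the transition state of the methyl member, 2.17 Å. Its share of the change needs the same check: the share of its change in bond order that N6-C8 has made at the transition state of the methyl member, 33%, is smaller than that at the transition state of the nitro member, 43%.

How do the two distances stand within each member? In the methyl member, N6-C8 at the transition state of the methyl member, 2.17 Å, is longer than N5-C1, 2.13 Å. In the nitro member, N6-C8 at the transition state of the nitro member, 2.01 Å, is shorter than N5-C1, 2.20 Å. And where on the path do these structures lie? Here the transition state is early in both members.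

Where does the step end? The reaction energy in electronic energy between the separate, relaxed molecules of the two sides at ωB97M-V/def2-TZVP//B3LYP-D3(BJ)/def2-SVP in the gas phase for the methyl member, -31.2 kcal/mol, is lower than that for the nitro member, -29.3 kcal/mol.

Does the gap between the barriers hang on the level? At the level of the geometries, the barrier in electronic energy above the separated molecules at B3LYP-D3(BJ)/def2-SVP in the gas phase for the methyl member, 14.1 kcal/mol, is higher than that for the nitro member, 10.0 kcal/mol.

Does the barrier go along with the N6-C8 distance at the transition state?

In this pair the lower barrier in electronic energy above the separated molecules at ωB97M-V/def2-TZVP//B3LYP-D3(BJ)/def2-SVP in the gas phase goes with the shorter N6-C8 distance at the transition state.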